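The first partner, `CO`, carries a hydroxyl group on a carbon that bears three hydrogen atoms; with labels it is `[OH:4][CH3:2]`. O4 is bonded to H4 and to C2, and H2 is one of the hydrogen atoms on C2. The second partner, `[H]/N=N/N=C`, is a chain of three nitrogen atoms that ends in a methylene group; with labels it is `[H]/[N:5]=[N:7]/N=C`. N5 is the terminal nitrogen and already bears a hydrogen atom. N7 is joined to N5 by a double bond and, on its other side, by a single bond to the nitrogen of the imine group. The products are `[CH2:2]=[O:4]` and `C=N[NH:7][NH2:5]`, so two hydrogen atoms pass from one partner to the other. H4-N5 forms and H2-N7 forms. O4-H4 breaks and C2-H2 breaks. C2-O4 rises to a double bond, and N7-N5 drops to a single bond. The six reacting atoms C2, O4, H4, N5, N7 and H2 make up the ring of the transition state.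

From the structures one would expect the two transfers to differ in character. The forecaster reasoned that the hydrogen on oxygen is acidic and that the terminal nitrogen should accept it readily, so this hydrogen would move first. The forecaster argued that the oxygen would then take on alkoxide character, which should make the hydrogen on carbon hydridic and let it follow to the inner nitrogen. The forecaster held that a charge-separated pair would not last as an intermediate, so the path should run in one stage. The forecaster judged that the cleavage of the carbon-hydrogen bond would govern the barrier, and that the products should offer limited thermodynamic help. The transition state was expected to be central.

Two conventions are needed for the walk along the path. On the bonds, by bond order is meant the Wiberg bond order in the IAO basis, by charge the IAO charge. On the energies, what follows is electronic energy at B3LYP-D3(BJ)/def2-SVP in the gas phase wherever nothing else is named, with each barrier counted from the complex of the two partners.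

What to look at in the middle of the path is the position of each migrating hydrogen between the atom it leaves and the atom it joins: 50% into the stretch of the path in which the bonds change, the electronic energy at B3LYP-D3(BJ)/def2-SVP in the gas phase stands at 35.4 kcal/mol above the complex of the two partners; H2-N7 is 1.46 Å long (bond order 0.34), H4-N5 is 1.13 Å long (0.64), C2-H2 is 1.28 Å long (0.57), O4-H4 is 1.39 Å long (0.26). As for the place of the saddle point, the transition state lies at 50% of the stretch of the path in which the bonds change. On that place, the blind forecast that the transition state would be central holds: judged by how far the bond changes have come, the transition state is central. The two hydrogen atoms can be set side by side there: at the transition state, H2-N7 is less advanced than H4-N5. On the sequence along the whole path, the blind forecast that H4-N5 would change before H2-N7 along the path has the numbers leaning for it: they put H4-N5 ahead, though not by enough on every measure for a firm call. On the shape of the path, the forecast that the path would run in one stage holds: along the path the bonds change in one stage.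

How high is the climb? The calculation gives a barrier of 35.4 kcal/mol in electronic energy above the complex of the two partners at B3LYP-D3(BJ)/def2-SVP in the gas phase. On the same geometries the second method gives a barrier of 45.4 kcal/mol in electronic energy above the complex of the two partners at ωB97M-V/def2-TZVP//B3LYP-D3(BJ)/def2-SVP in the gas phase. On the height, the blind forecast of 34.0 kcal/mol for the barrier in electronic energy above the complex of the two partners at B3LYP-D3(BJ)/def2-SVP in the gas phase came out 1.4 kcal/mol too low, which counts as a hit.

What remains is the product end, where the old contacts of H4 and H2 to O4 and C2 are the thing to check: 99% into the stretch of the path in which the bonds change, the electronic energy at B3LYP-D3(BJ)/def2-SVP in the gas phase stands at 13.9 kcal/mol above the complex of the two partners; H2-N7 is 1.07 Å long (bond order 0.83), H4-N5 is 1.03 Å long (0.85), C2-H2 is 1.94 Å long (0.05), O4-H4 is 1.79 Å long (0.06).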